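How high is the barrier for this step, and how long are the two changing bonds at the transition state: `c1c2oc(=O)n(CCC[N:9](C)Cc3cccc(C)c3)c2ccc1.[CH3:2][Br:5]>>c1(cccc(C)c1)C[N+:9](CCCn1c(oc2c1cccc2)=O)(C)[CH3:2].[Br-:5]`?

The forecaster's first thought on seeing the structures was that the lone pair of N9 should attack C2 from the back side and expel bromide. Read the drawing with me. N9 bears a methyl group, a methylbenzyl group and a three-carbon chain that ends on the ring nitrogen of the cyclic carbamate. C2 is the carbon of bromomethane and carries Br5. The two changes to look for are these: N9-C2 forms and C2-Br5 breaks. What happens here is an SN2 attack on an alkyl halide by a tertiary amine.

Take the barrier as the forecaster saw it. The forecaster reasoned that the three groups on N9 make it a strong, polarisable nucleophile, and that they help to carry the growing positive charge. The forecaster judged the methyl carbon to be an open target. The rings and the carbonyl of the carbamate might lie near the departing bromide or the cationic centre, and their hydrogens could give weak contacts to the bromide. The forecaster concluded that such attraction should bring the barrier below that of a small amine.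

The forecaster pictured a late transition state. The forecaster reasoned that bromide must be largely ionic there, so C2-Br5 should be stretched well beyond its normal length. N9-C2 should be longer than a finished ammonium bond but fairly short for a late structure. The forecaster thought the groups on N9 would keep that bond a little longer than with ammonia.

Now to the calculation. The source of geometries and energies is OrbMol v2, which is a neural network potential. The zero is the isolated molecules, in gas-phase electronic energy, except where stated.

Begin with the energy. For this step the computation returns a barrier that comes to 19.7 kcal/mol. The blind guess of 14.0 kcal/mol for the barrier lay 5.7 kcal/mol too low. The barrier comes from one initial conformer.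

Take the bromine side now. The reactant has C2-Br5 at 1.94 Å at the path's reactant end, and the saddle point shows C2-Br5 at 2.47 Å in the transition structure. The forecast of 2.48 Å for C2-Br5 proved 0.01 Å too long.

GFN2-xTB yielded both the charges and the Wiberg bond orders. The saddle point carries C2-Br5 with a bond order of 0.56 in the transition structure and N9-C2 with a bond order of 0.38.

Then the nitrogen side. The optimised product has N9-C2 measuring 1.50 Å at the path's end, and the saddle point has N9-C2 measuring 1.97 Å at the transition state. The forecast of 2.08 Å for N9-C2 proved 0.11 Å too long. The potential was built to copy ωB97M-V with def2-TZVPD.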